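`CC(C)O[CH2:6]/[CH:7]=[CH:11]\[CH:1]=[CH:9]/[CH:3]=[CH2:5]>>CC(C)O/[CH:6]=[CH:7]/[CH:11]=[CH:1]\[CH:9]=[CH:3]/[CH3:5]`

`C1CC([CH2:6]/[CH:7]=[CH:11]\[CH:1]=[CH:9]/[CH:3]=[CH2:5])C1>>C1CC(/[CH:6]=[CH:7]/[CH:11]=[CH:1]\[CH:9]=[CH:3]/[CH3:5])C1`

The two reactions shown share their class: either one, taken from left to right as drawn, is a [1,7]-sigmatropic hydrogen shift.

Both the isopropoxy member and the cyclobutyl member are built on one chain of seven carbons, in the order C6, C7, C11, C1, C9, C3, C5, and the bond changes are the same in both. On the left-hand side stands an open chain with three double bonds. C5 is a methylene end, and C6 is a saturated carbon that carries H6, a second hydrogen and the group. On the right-hand side stands an isomer of it: C5 is a methyl end, and C6 is a doubly bonded carbon with the group and one hydrogen.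

H6-C5 forms and H6-C6 breaks. C6-C7, C11-C1 and C9-C3 each rises to a double bond. C7-C11, C1-C9 and C3-C5 each drops to a single bond.

One group is changed from one member to the other, and on both sides it stands on C6, an atom whose bonds change. In the isopropoxy member C6 carries the oxygen of the isopropoxy group; in the cyclobutyl member it carries a ring carbon of the cyclobutyl group. On the left-hand side the group shares C6 with H6; on the right-hand side it stands on the double bond C6-C7, at the other end of the chain from C5.

Either member's reaction energy is a difference between the reactant and the product, each at its lowest located minimum: right-hand side less left-hand side; the level B3LYP-D3(BJ)/def2-SVP and electronic energy are common to the four reaction energies; the same structures, those optimised in the gas phase, are used in both media; which member has the lower, that is the more negative, reaction energy is said only for differences above 1.0 kcal/mol. In the gas phase, -9.4 kcal/mol is computed as the reaction energy of the isopropoxy member, -3.4 kcal/mol as that of the cyclobutyl member; the isopropoxy member's reaction energy is the lower of the two, by 6.0 kcal/mol. The reaction energies in a conductor-like polarizable continuum model of acetonitrile are -9.5 kcal/mol (the isopropoxy member) and -3.5 kcal/mol (the cyclobutyl member): a difference of 6.0 kcal/mol, and the isopropoxy member lies lower. Subtracting the isopropoxy member's reaction energy from the cyclobutyl member's gives the energy of a formal exchange: the cyclobutyl member's reaction forwards, the isopropoxy member's backwards. Putting the conductor-like model of acetonitrile in place of the gas phase shifts the isopropoxy member's reaction energy by -0.1 kcal/mol and the cyclobutyl member's by -0.1 kcal/mol: the difference stays at +6.0 kcal/mol, the same to the tenth. For 140 pairs from 63 reactions of the class, a pair's difference changes by a median of 0.2 kcal/mol, against 0.2 kcal/mol for a reaction energy alone, both as sizes; in eight pairs out of ten the change is 0.6 kcal/mol or less; of 90 pairs with a lower member in the gas phase, that member is still the lower in the conductor-like model of acetonitrile in 87, the other one in none, and the call is too close in 3; this pair is part of that count. If the pair is a new one of this class, no correction is applied: the difference in the gas phase is taken over in the conductor-like model of acetonitrile, and eight times out of ten that misses by 0.6 kcal/mol or less; the lower member stays the lower in 87 of 90 pairs that can be ranked; single reaction energies are shifted no more than differences in this class: 0.2 kcal/mol against 0.2 kcal/mol in the median; the 0.6 kcal/mol reflects how the differences scatter, not how accurate the continuum model is. In this pair the difference is the same to the tenth at both settings, within the rule's 0.6 kcal/mol; the ranking is the same both times: the isopropoxy member lies lower in the gas phase and in the conductor-like model of acetonitrile.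

How often such an estimate holds was counted on some computed cases of the class; for further cases it may hold less often.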